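Before any number, what does the drawing itself settle? The step as drawn is `COc1ccc(/[CH:4]=[CH:6]/[CH2:7][Se@@:1](C)=[O:5])cc1>>COc1ccc([C@H:4]([CH:6]=[CH2:7])[O:5][Se:1]C)cc1`. C4 carries a hydrogen and the aryl ring with its methoxy group, and it is joined to C6, which is joined in turn to the methylene carbon C7. Se1 carries a methyl group, the oxygen O5 and C7. In the product, O5 stands between C4 and Se1, the methyl group stays on Se1, and C6 and C7 make up a vinyl group on C4.

As drawn, from left to right, this step is a [2,3]-sigmatropic rearrangement of an allylic sulfoxide or selenoxide (the Mislow-Evans type).

The bond C4-O5 forms and the bond C7-Se1 breaks. C6-C7 rises to a double bond, C4-C6 drops to a single bond, and Se1-O5 drops to a single bond. At the transition state the reacting atoms form a ring of five atoms.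

The rest lies beyond the drawing. How high is the saddle point between these two minima? Is there one figure for that height, or several, and what does each depend on?

A barrier needs its terms named. What follows is electronic energy at ωB97M-V/def2-TZVP on geometries from B3LYP-D3(BJ)/def2-SVP in the gas phase wherever nothing else is named, with each barrier counted from the reactant at its lowest located minimum. On those terms the step has an 18.2 kcal/mol barrier at ωB97M-V/def2-TZVP//B3LYP-D3(BJ)/def2-SVP in the gas phase, in electronic energy, above the reactant at its lowest located minimum.

What has to be known next is how much of that figure belongs to the method. Level after level on the same structures (the saddle point and the minima on both sides, from B3LYP-D3(BJ)/def2-SVP), the barrier in electronic energy above the reactant at its lowest located minimum in the gas phase reads 9.1 kcal/mol at B3LYP-D3(BJ)/def2-SVP, 11.1 kcal/mol at B3LYP/6-31G(d), 13.1 kcal/mol at PBE0-D3(BJ)/def2-SVP and 18.2 kcal/mol at ωB97M-V/def2-TZVP.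

A shift also needs a reference, and the natural one is the level that produced the geometries. What does each comparison with it bring? Going from B3LYP-D3(BJ)/def2-SVP to B3LYP/6-31G(d)//B3LYP-D3(BJ)/def2-SVP, in electronic energy in the gas phase, raises the barrier, counted from the reactant at its lowest located minimum, by 2.0 kcal/mol. Then comes the next comparison: going from B3LYP-D3(BJ)/def2-SVP to PBE0-D3(BJ)/def2-SVP//B3LYP-D3(BJ)/def2-SVP, in electronic energy in the gas phase, raises the barrier, counted from the reactant at its lowest located minimum, by 4.0 kcal/mol.

One question remains on the saddle point: what do the surroundings do to the count? Two solvents are on hand, each in two continuum models. For the first solvent, the barrier, counted from the reactant at its lowest located minimum, rises by 2.7 kcal/mol on the way from the gas phase into a conductor-like polarizable continuum model of acetonitrile, at B3LYP-D3(BJ)/def2-SVP, in electronic energy. In its second model, the barrier, counted from the reactant at its lowest located minimum, rises by 3.0 kcal/mol on the way from the gas phase into the SMD (solvation model based on density) continuum model of acetonitrile, at B3LYP-D3(BJ)/def2-SVP, in electronic energy. Turning to the other solvent, the barrier, counted from the reactant at its lowest located minimum, rises by 1.4 kcal/mol on the way from the gas phase into a conductor-like polarizable continuum model of toluene, at B3LYP-D3(BJ)/def2-SVP, in electronic energy. In the second model of that solvent, the barrier, counted from the reactant at its lowest located minimum, rises by 1.8 kcal/mol on the way from the gas phase into the SMD (solvation model based on density) continuum model of toluene, at B3LYP-D3(BJ)/def2-SVP, in electronic energy.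

Where, then, does the step lead? The path ends with a -13.0 kcal/mol reaction energy at ωB97M-V/def2-TZVP//B3LYP-D3(BJ)/def2-SVP in the gas phase, in electronic energy, between the minima at the two ends of the path. The same path shows a -14.5 kcal/mol reaction energy at B3LYP-D3(BJ)/def2-SVP in the gas phase, in electronic energy, between the minima at the two ends of the path.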